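Notes to self, all of this read off the drawing. In the reactant `Fc1cc(F)cc(/[CH:5]=[CH:4]/[CH2:3][O:7][C:8](C(Cl)(Cl)Cl)=[NH:2])c1`, C5 carries an aryl ring with fluorine at both meta positions, plus one hydrogen, and it is doubly bonded to C4. C4 has one hydrogen and links on to C3, a methylene carbon. C3 is bonded to O7, and O7 to C8. C8 carries the trichloromethyl group and is doubly bonded to N2, and N2 bears one hydrogen. So the chain of reacting atoms runs C5, C4, C3, O7, C8, N2, with the aryl ring on C5 and the trichloromethyl group on C8.

In the product `Fc1cc(F)cc([C@@H:5]([NH:2][C:8](C(Cl)(Cl)Cl)=[O:7])[CH:4]=[CH2:3])c1`, C5 carries the same aryl ring, one hydrogen, N2 and C4: four different groups, and the drawing gives this carbon as a stereocentre. C4 and C3 now make a vinyl group, with C3 as its methylene end. N2 keeps its hydrogen and is bonded to both C5 and C8. C8 still bears the trichloromethyl group, now with O7 as a carbonyl oxygen.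

The step drawn here, read from left to right, is a [3,3]-sigmatropic rearrangement of an allylic imidate to an amide (the Overman type).

Now the bonds, straight from those two structures. N2-C5 forms, joining the nitrogen at one end of the chain to the aryl-bearing carbon at the other. O7-C3 breaks, and the methylene carbon parts from the oxygen. Around these two, C8-O7 rises to a double bond, N2-C8 drops to a single bond, C3-C4 rises to a double bond and C4-C5 drops to a single bond. The three carbons C3, C4 and C5 stay linked throughout: the allyl unit is held to oxygen at C3 in the reactant and to nitrogen at C5 in the product. C8 stays bonded to both O7 and N2. Nothing leaves and nothing joins, so reactant and product are isomers. The aryl ring and the trichloromethyl group keep their drawn bonds to C5 and C8. At the saddle point the six reacting atoms form a ring, and its shape is a chair.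

Energies are electronic, at B3LYP-D3(BJ)/def2-SVP in the gas phase, counted from the minimum at the reactant end of the path; how far a bond has come means the share made of its change in Wiberg bond order between the path's two ends.

29.6 kcal/mol up to the saddle point, -13.9 kcal/mol from end to end of the path.

The saddle point has N2-C5 at 2.24 Å (bond order 0.27) and O7-C3 at 2.05 Å (bond order 0.32).

46%: so far, on the mean, the two forming and breaking bonds have come at the saddle point; over 221 steps of the class, computed alike, the median is 44%, and the middle eight tenths run from 41% to 47%: this step lies at the upper edge of that span, within a point of its end.

These steps split at their median reaction energy, -20.4 kcal/mol: the more downhill half has its saddle points at a median of 43%, the other half at 46%: 3 points apart, the more downhill half the less far along, but step by step the tie is weak (a correlation of +0.46 between reaction energy and progress; under +0.50): in this class the two halves do not part clearly; this step is of the less downhill half.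

Beside two other classes computed alike, from the most downhill on, each with its median reaction energy and the median of how far the bonds have come at its saddle points: a Diels-Alder reaction with an alkyne as the dienophile, 78 steps: -54.9 kcal/mol, 29%; this step's class, 221 steps: -20.4 kcal/mol, 44%; a cheletropic loss of sulfur dioxide from a 3-sulfolene to a diene, 495 steps: +1.0 kcal/mol, 54%.

Over the steps of this step's class the bond in N2-C5's place is the further along at the saddle point in 0 of every 100, the one in O7-C3's place in 94; in 6 the two are level or no call can be made; in this step O7-C3 is the further along.

On a next step of this step's class allow for 3 points to either side of the class's median: eight of ten or more of its steps lie within that. At the more reliable ωB97M-V/def2-TZVP the median reaction energy for the cheletropic loss of sulfur dioxide from a 3-sulfolene to a diene would be about +14 kcal/mol in place of +1.0 kcal/mol.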